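Six atoms make up the ring in which the bonds change at the saddle point of `c1ccc(S[C:1]([O:9][CH2:2][CH:8]=[CH2:6])=[S:4])nc1>>c1ccc(S[C:1](=[O:9])[S:4][CH2:6][CH:8]=[CH2:2])nc1`: S4, C1, O9, C2, C8 and C6, and its shape there is a chair. What do the structures themselves demand, ahead of any energy? On the left, C1 carries O9 by a single bond and S4 by a double bond, and O9 holds the chain C2, C8, C6, with its double bond between C8 and C6. On the right, S4 holds that chain at C6, and the double bond lies between C2 and C8. So S4-C6 forms and O9-C2 breaks. C1-O9 rises to a double bond, S4-C1 drops to a single bond, C2-C8 rises to a double bond and C8-C6 drops to a single bond. The pyridine ring, joined through its sulfur to C1, keeps its bonds as drawn.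

The step drawn here, read from left to right, is a concerted [3,3] rearrangement of an O-allylic thiono compound to the S-allylic thiolo compound.

What remains open is the energy. How high is the barrier, where does the product lie against the reactant, and does each figure stay the same from level to level? The saddle point and the minima on both sides were optimised at B3LYP-D3(BJ)/def2-SVP, and each further level is a single point on those structures. The setting, unless another is named: electronic energy, B3LYP-D3(BJ)/def2-SVP, the gas phase; a barrier is measured from the reactant at its lowest located minimum.

On the optimised structures the calculation finds a barrier of 22.8 kcal/mol at B3LYP-D3(BJ)/def2-SVP in the gas phase, in electronic energy, above the reactant at its lowest located minimum. And the product? The step comes out with a -13.1 kcal/mol reaction energy at B3LYP-D3(BJ)/def2-SVP in the gas phase, in electronic energy, between the reactant and the product, each at its lowest located minimum.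

A barrier is always a barrier at some level, so what does a second one give? Take M06-2X/def2-TZVP. The single point there yields a barrier of 28.4 kcal/mol at M06-2X/def2-TZVP//B3LYP-D3(BJ)/def2-SVP in the gas phase, in electronic energy, above the reactant at its lowest located minimum. Beside it stands a -13.6 kcal/mol reaction energy at M06-2X/def2-TZVP//B3LYP-D3(BJ)/def2-SVP in the gas phase, in electronic energy, between the reactant and the product, each at its lowest located minimum. How far does this barrier lie from the one at the level of the geometry? In electronic energy in the gas phase, the change from B3LYP-D3(BJ)/def2-SVP to M06-2X/def2-TZVP//B3LYP-D3(BJ)/def2-SVP raises the barrier, counted from the reactant at its lowest located minimum, by 5.6 kcal/mol.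

What does a third level give on the very same structures? Next comes PBE0-D3(BJ)/def2-SVP. Its single point yields a barrier of 26.0 kcal/mol at PBE0-D3(BJ)/def2-SVP//B3LYP-D3(BJ)/def2-SVP in the gas phase, in electronic energy, above the reactant at its lowest located minimum. With it goes a -13.2 kcal/mol reaction energy at PBE0-D3(BJ)/def2-SVP//B3LYP-D3(BJ)/def2-SVP in the gas phase, in electronic energy, between the reactant and the product, each at its lowest located minimum. The same question applies to this barrier, and the answer is plain: in electronic energy in the gas phase, the change from B3LYP-D3(BJ)/def2-SVP to PBE0-D3(BJ)/def2-SVP//B3LYP-D3(BJ)/def2-SVP raises the barrier, counted from the reactant at its lowest located minimum, by 3.2 kcal/mol.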